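In `COC/[C:4](=[N:7]\C)[N:8]=[N+:1]=[N-:2]>>COC[c:4]1[n:7](C)[n:2][n:1][n:8]1` the bond to be made is N7-N2, and the bonds between the labelled atoms of the reactant stay in place. The step drawn here, read from left to right, is an azide-tetrazole ring closure. The reactant is an imidoyl azide. C4 carries a methoxymethyl group, is joined to N7 by a double bond and is joined to N8 by a single bond. N7 bears a methyl group, and its two bonds in the reactant, one of them double, are a double bond to C4 and a single bond to that methyl carbon. The azide unit is a chain of three nitrogens, N8, N1 and N2, drawn with double bonds along its length. N1 has a formal positive charge and N2 a formal negative charge, and N2 is bonded to N1 alone. The five atoms N7, C4, N8, N1 and N2 thus form an open chain, and N7 and N2 are its two ends. No bond is marked as breaking: the four connections along this chain all remain, and the new bond joins the two ends. The product `COC[c:4]1[n:8][n:1][n:2][n:7]1C` is a neutral five-membered ring of one carbon and four nitrogens, in the sequence C4, N7, N2, N1, N8. In a Kekulé form of this ring, C4-N8 rises to a double bond, and N7-C4 and N8-N1 each drop to a single bond. The formal charges of the azide unit are absent from the drawn product, and N2, N1 and N8 carry no substituent. The methyl group stays on N7 and the methoxymethyl group on C4, and these two atoms are now neighbours in the ring. Barriers from the reactant at its lowest located minimum, in electronic energy, in the gas phase, on geometries optimised at B3LYP-D3(BJ)/def2-SVP. This step's barrier reads 12.8 kcal/mol at B3LYP-D3(BJ)/def2-SVP and 13.4 kcal/mol at B3LYP-D3(BJ)/def2-TZVP, a move by +0.6 kcal/mol. Its class, 355 steps computed alike, has a median of -0.1 kcal/mol for that change, with eight of ten from -0.5 kcal/mol to +0.7 kcal/mol: this step lies inside that span. A small median move, -0.1 kcal/mol: on a next step of this class computed alike allow for 0.8 kcal/mol around the barrier at B3LYP-D3(BJ)/def2-SVP with the median added: so near the sum came to the barrier at B3LYP-D3(BJ)/def2-TZVP in eight of ten or more of these steps. Tried on this step: 12.7 kcal/mol expected, 13.4 kcal/mol found at B3LYP-D3(BJ)/def2-TZVP: off by 0.7 kcal/mol, inside the allowance.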